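Question: by what path does `O=[C:4]1[O:6][CH2:5][CH:8]=[CH:9][C@@H:3]1c1ccoc1` give carbon dioxide, `O=C=O`, and the diene `C=C/C=C\c1ccoc1`, in what sequence do the bonds change, and how high is the barrier?

Answer: C3 carries the furyl group and one hydrogen, and it is bonded to the carbonyl carbon C4 and to the alkene carbon C9. C4 bears the carbonyl oxygen and the ring oxygen O6. O6 is bonded to the methylene carbon C5, and C5 is bonded to C8, the other end of the double bond between C8 and C9. The ring of the reactant has six members. On the way to the products, C3-C4 breaks and C5-O6 breaks. C3-C9 rises to a double bond, C8-C5 rises to a double bond, and O6-C4 rises to a double bond. C9-C8 drops to a single bond. C4 and its two oxygens leave as carbon dioxide, and the furyl group stays on C3 in the diene.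

The forecaster expected a cycloreversion in one stage through one transition state, with no charged intermediate and no separate radical pair. The forecaster reasoned that losing carbon dioxide from this ring would demand considerable heating. It thought the furyl group on C3 would help a little by delocalising partial radical or carbanionic character at C3. The forecaster judged C5-O6 to be the weaker and more polar of the two breaking bonds. It reasoned that cleavage there would place negative charge on O6 within a carboxylate-like fragment. It therefore expected C3-C4 to lag behind C5-O6 within one event. The forecaster expected a central transition state because two stable fragments would form in a reaction roughly thermoneutral to mildly exothermic.

Two conventions apply from here on. By bond order is meant the Wiberg bond order in the IAO basis, by charge the IAO charge. For the energies, barriers are counted from the minimum at the reactant end of the path; unless something else is named they are given in electronic energy, in the gas phase, at B3LYP-D3(BJ)/def2-SVP.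

The bonds to watch along the path are the two that break. On the climb, at 26% of the stretch of the path in which the bonds change the electronic energy at B3LYP-D3(BJ)/def2-SVP in the gas phase is 28.6 kcal/mol above the minimum at the reactant end of the path, with C3-C4 at 1.61 Å (bond order 0.85), C5-O6 at 1.89 Å (0.67).

How high is the top of the path? The calculation finds a barrier in electronic energy above the minimum at the reactant end of the path at B3LYP-D3(BJ)/def2-SVP in the gas phase that comes to 39.7 kcal/mol. Beside it stands a barrier in electronic energy above the minimum at the reactant end of the path at ωB97M-V/def2-TZVP//B3LYP-D3(BJ)/def2-SVP in the gas phase that comes to 46.1 kcal/mol. For the height, the blind forecast of 42.0 kcal/mol for the barrier in electronic energy above the minimum at the reactant end of the path at B3LYP-D3(BJ)/def2-SVP in the gas phase was 2.3 kcal/mol too high.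

Where does the top lie in the reorganisation of the bonds? The transition state comes at 51% of the stretch of the path in which the bonds change. The blind forecast that the transition state would be central holds: judged by how far the bond changes have come, the transition state is central.

The next thing to look at is how the two breaking bonds compare. In the optimised saddle point, C5-O6 is further along than C3-C4 at the transition state. Along the whole stretch, C5-O6 is half changed at 41% of the stretch of the path in which the bonds change, and C3-C4 is half changed at 57% of that stretch. Now the sequence. The blind forecast that C5-O6 would change before C3-C4 along the path holds: along the path C3-C4 lags behind C5-O6. The forecast that the path would run in one stage holds: along the path the bonds change in one stage.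

What remains is the state of the two breaking bonds close to the product end of the stretch. There, at 98% of the stretch of the path in which the bonds change the electronic energy at B3LYP-D3(BJ)/def2-SVP in the gas phase is 16.8 kcal/mol above the minimum at the reactant end of the path, with C3-C4 at 2.37 Å (bond order 0.08), C5-O6 at 2.42 Å (0.03).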